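Notes to self on the cycloaddition of `CC[c:9]1[cH:2][cH:6][cH:5]o1` with `[CH2:8]=[C:1](Cl)C=O`. The ring of reacting atoms at the saddle point has six members: C9, C2, C6 and C5 from the furan, C1 and C8 from the chloro-substituted enal. The whole labelled reaction is `CC[c:9]1o[cH:5][cH:6][cH:2]1.O=C[C:1](Cl)=[CH2:8]>>CC[C@:9]12O[C@H:5]([CH:6]=[CH:2]1)[C@@:1](Cl)(C=O)[CH2:8]2`.

Reading off the drawn structures: C9 carries the ethyl group and sits next to the ring oxygen, and C5 is the carbon on the other side of that oxygen. C1 carries both the chlorine and the aldehyde group, and C8 is the methylene end. Two bonds form. C9-C8 is a new bond, and C5-C1 is a new bond. Inside the furan, C9-C2 drops to a single bond, C6-C5 drops to a single bond, and C2-C6 rises to a double bond. In the enal, C8-C1 drops to a single bond. The product `CC[C@@]12C=C[C@@H](O1)[C@@](Cl)(C=O)C2` is an oxygen-bridged bicycle. The saddle point located is the exo one, with the enal s-cis.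

Bookkeeping to remember: the saddle point and the minima on both sides were optimised at B3LYP-D3(BJ)/def2-SVP, and the two other levels are single points on those geometries. Convention for everything below: the level is B3LYP-D3(BJ)/def2-SVP in the gas phase and the energies are given in electronic energy, unless something else is named; a barrier is counted from the separated molecules.

Questions to keep open while reading on. How high is the barrier at the level of the geometries? What do the two other levels give on those same structures? By how much does each differ from the geometry's own level?

Barriers, geometry level to start, then the other basis set, then the other level: on the geometries optimised at B3LYP-D3(BJ)/def2-SVP, the saddle point's and those of the minima on both sides, the barrier in electronic energy above the separated molecules in the gas phase comes to 11.1 kcal/mol at B3LYP-D3(BJ)/def2-SVP, 10.6 kcal/mol at B3LYP-D3(BJ)/6-31G(d) and 15.1 kcal/mol at ωB97X-D/6-311+G(d,p).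

Next question: what is the energy of reaction? At the geometry's own level the calculation finds a -10.3 kcal/mol reaction energy in electronic energy between the separate, relaxed molecules of the two sides at B3LYP-D3(BJ)/def2-SVP in the gas phase. The single points with the other basis set yield a -11.6 kcal/mol reaction energy in electronic energy between the separate, relaxed molecules of the two sides at B3LYP-D3(BJ)/6-31G(d)//B3LYP-D3(BJ)/def2-SVP in the gas phase. The remaining level comes out with a -14.1 kcal/mol reaction energy in electronic energy between the separate, relaxed molecules of the two sides at ωB97X-D/6-311+G(d,p)//B3LYP-D3(BJ)/def2-SVP in the gas phase.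

Now the shifts in the barrier, same order. Set against B3LYP-D3(BJ)/def2-SVP, B3LYP-D3(BJ)/6-31G(d)//B3LYP-D3(BJ)/def2-SVP moves the barrier, counted from the separated molecules, by 0.6 kcal/mol, which counts as about the same, both in electronic energy in the gas phase. Set against B3LYP-D3(BJ)/def2-SVP, ωB97X-D/6-311+G(d,p)//B3LYP-D3(BJ)/def2-SVP raises the barrier, counted from the separated molecules, by 4.0 kcal/mol, both in electronic energy in the gas phase.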